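Look at what is drawn before you think about any energy. The diene `CO[C:8]1=[CH:5]C[CH:3]=[CH:4]1` is a five-membered ring, and its four reacting carbons run C5, C8, C4, C3. A methoxy group sits on C8, an inner carbon of that chain, while C5 and C3 are joined to each other through one ring methylene. The partner `[CH2:9]=[CH2:1]` carries only hydrogens on C9 and C1. What has to happen? C5-C9 forms and C3-C1 forms. C8-C4 rises to a double bond while C5-C8, C4-C3 and C9-C1 drop to single bonds, and the reacting atoms make a ring of six at the saddle point. The product is the bicycle `COC1=C[C@H]2CC[C@@H]1C2`.

How high would you put the climb from the drawing alone? The forecaster reasoned that the ring locks the diene in its reactive arrangement, so that no conformational price should be paid. It thought that the methoxy group gives electron density to the diene and should ease the addition. It expected that help to be small, since the alkene was thought to have no acceptor group to answer it. The barrier should therefore lie somewhat under that of the bare diene with the same alkene. For the reaction energy, the forecaster reasoned that trading two pi bonds for two sigma bonds should release much energy. It expected the bridged skeleton and the methoxy group's reduced conjugation to trim that release.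

One convention before any number: unless something else is named, an energy here is an electronic energy at ωB97M-V/def2-TZVP on geometries from B3LYP-D3(BJ)/def2-SVP in the gas phase, and a barrier is counted from the separated molecules. For this saddle point the calculation finds a 20.1 kcal/mol barrier in electronic energy above the separated molecules at ωB97M-V/def2-TZVP//B3LYP-D3(BJ)/def2-SVP in the gas phase. The blind forecast of 18.0 kcal/mol for the barrier in electronic energy above the separated molecules at ωB97M-V/def2-TZVP//B3LYP-D3(BJ)/def2-SVP in the gas phase came out 2.1 kcal/mol too low. The other side of the step comes out as a reaction energy of -31.8 kcal/mol in electronic energy between the separate, relaxed molecules of the two sides at ωB97M-V/def2-TZVP//B3LYP-D3(BJ)/def2-SVP in the gas phase. On the reaction energy, the blind forecast of -36.0 kcal/mol for the reaction energy in electronic energy between the separate, relaxed molecules of the two sides at ωB97M-V/def2-TZVP//B3LYP-D3(BJ)/def2-SVP in the gas phase came out 4.2 kcal/mol too low.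

Is that the only barrier you can quote? Walk through the kinds of energy. With the vibrations in their ground states counted you have a 22.5 kcal/mol barrier in electronic energy with zero-point energy above the separated molecules at ωB97M-V/def2-TZVP//B3LYP-D3(BJ)/def2-SVP in the gas phase. The next kind is a 21.3 kcal/mol barrier in enthalpy above the separated molecules at ωB97M-V/def2-TZVP//B3LYP-D3(BJ)/def2-SVP in the gas phase. Then comes a 33.8 kcal/mol barrier in free energy (harmonic, 1 atm) above the separated molecules at ωB97M-V/def2-TZVP//B3LYP-D3(BJ)/def2-SVP in the gas phase, and going from electronic energy to free energy (harmonic, 1 atm) at B3LYP-D3(BJ)/def2-SVP in the gas phase raises the barrier, counted from the separated molecules, by 13.7 kcal/mol. What is the treatment of low modes after Grimme? Each vibration's entropy is placed between that of a harmonic oscillator and that of a free rotor, closer to the rotor the softer the vibration, while zero-point energy and enthalpy stay harmonic. Treated that way, the same saddle point shows a 33.9 kcal/mol barrier in free energy (low modes after Grimme, 1 atm) above the separated molecules at ωB97M-V/def2-TZVP//B3LYP-D3(BJ)/def2-SVP in the gas phase. Changing the standard state leaves you with a 32.0 kcal/mol barrier in free energy (low modes after Grimme, 1 M) above the separated molecules at ωB97M-V/def2-TZVP//B3LYP-D3(BJ)/def2-SVP in the gas phase.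

Now keep the geometries and change the level: with the saddle point and the minima on both sides kept as optimised at B3LYP-D3(BJ)/def2-SVP, the barrier in electronic energy above the separated molecules in the gas phase comes to 14.7 kcal/mol at B3LYP-D3(BJ)/def2-SVP, 19.3 kcal/mol at M06-2X/def2-TZVP, 18.3 kcal/mol at ωB97X-D/def2-SVP and 20.1 kcal/mol at ωB97M-V/def2-TZVP. Against the geometry's own level, going from B3LYP-D3(BJ)/def2-SVP to M06-2X/def2-TZVP//B3LYP-D3(BJ)/def2-SVP, in electronic energy in the gas phase, raises the barrier, counted from the separated molecules, by 4.6 kcal/mol. Likewise, going from B3LYP-D3(BJ)/def2-SVP to ωB97X-D/def2-SVP//B3LYP-D3(BJ)/def2-SVP, in electronic energy in the gas phase, raises the barrier, counted from the separated molecules, by 3.6 kcal/mol.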